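`CS[c:3]1o[cH:7][cH:6][cH:8]1.FC(F)[CH:5]=[O:2]`

Look at what sits on the reacting atoms. In the five-membered furan ring, C3 carries the methylthio group, and the ring oxygen joins C3 to C7, which carries a hydrogen. In the aldehyde, C5 carries a hydrogen and the difluoromethyl group, and O2 is its carbonyl oxygen. Here is the step on the board: `CS[c:3]1o[cH:7][cH:6][cH:8]1.FC(F)[CH:5]=[O:2]>>CS[C@@:3]12O[C@@H:7]([CH:6]=[CH:8]1)[C@H:5](C(F)F)[O:2]2`.

The step drawn here, read from left to right, is a hetero-Diels-Alder reaction of a diene with a heterodienophile.

Which bonds change? C7-C5 and C3-O2 form, so two new bonds link the molecules. C6-C8 rises to a double bond, while C7-C6, C8-C3 and C5-O2 each drop to a single bond. The path you are following is the exo one, and at its transition state the reacting atoms form a ring of six atoms.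

How high should the climb be? The forecaster reasoned that the methylthio group on C3 would raise the electron density at C7. It expected C7 to attack C5. It thought that the difluoromethyl group would make C5 more electrophilic than in a plain aldehyde. It reasoned that this polarisation should bring the barrier down. The forecaster reasoned that losing the aromatic stabilisation of the furan and breaking a strong carbonyl pi bond would work against that.

And the far end of the path? The forecaster reasoned that the lost stabilisation of the furan would offset part of the gain from the two new bonds. It thought that a carbonyl partner would release less energy than an alkene. It expected the product side to lie below the reactants.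

Now to the calculation. The setting, unless another is named: electronic energy, ωB97M-V/def2-TZVP//B3LYP-D3(BJ)/def2-SVP, the gas phase, with a barrier measured from the separated molecules. For this step you get a barrier of 13.6 kcal/mol above the separated molecules, in electronic energy at ωB97M-V/def2-TZVP//B3LYP-D3(BJ)/def2-SVP in the gas phase. The blind forecast of 21.0 kcal/mol for the barrier in electronic energy above the separated molecules at ωB97M-V/def2-TZVP//B3LYP-D3(BJ)/def2-SVP in the gas phase turned out 7.4 kcal/mol too high.

Now walk along the kinds of energy. The next stop is a barrier of 15.5 kcal/mol above the separated molecules, in electronic energy with zero-point energy at ωB97M-V/def2-TZVP//B3LYP-D3(BJ)/def2-SVP in the gas phase. Enthalpy comes after it, with a barrier of 14.4 kcal/mol above the separated molecules, in enthalpy at ωB97M-V/def2-TZVP//B3LYP-D3(BJ)/def2-SVP in the gas phase.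

Next comes the quantity that enters the rate constant, the height of the saddle point once thermal motion and entropy are counted in. Here you meet a barrier of 29.9 kcal/mol above the separated molecules, in free energy (harmonic, 1 atm) at ωB97M-V/def2-TZVP//B3LYP-D3(BJ)/def2-SVP in the gas phase. What about the low modes? Treated after Grimme, they leave you with a barrier of 29.9 kcal/mol above the separated molecules, in free energy (low modes after Grimme, 1 atm) at ωB97M-V/def2-TZVP//B3LYP-D3(BJ)/def2-SVP in the gas phase. And the standard state? The harmonic treatment now gives a barrier of 28.0 kcal/mol above the separated molecules, in free energy (harmonic, 1 M) at ωB97M-V/def2-TZVP//B3LYP-D3(BJ)/def2-SVP in the gas phase. The Grimme treatment gives a barrier of 28.0 kcal/mol above the separated molecules, in free energy (low modes after Grimme, 1 M) at ωB97M-V/def2-TZVP//B3LYP-D3(BJ)/def2-SVP in the gas phase.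

Where does the step lead? The path closes on a reaction energy of -1.4 kcal/mol between the minima at the two ends of the path, in electronic energy at ωB97M-V/def2-TZVP//B3LYP-D3(BJ)/def2-SVP in the gas phase. The geometry level gives a reaction energy of 5.8 kcal/mol between the minima at the two ends of the path, in electronic energy at B3LYP-D3(BJ)/def2-SVP in the gas phase. Next comes a reaction energy of -6.3 kcal/mol between the separate, relaxed molecules of the two sides, in electronic energy at ωB97M-V/def2-TZVP//B3LYP-D3(BJ)/def2-SVP in the gas phase. The blind forecast of -5.0 kcal/mol for the reaction energy in electronic energy between the separate, relaxed molecules of the two sides at ωB97M-V/def2-TZVP//B3LYP-D3(BJ)/def2-SVP in the gas phase turned out 1.3 kcal/mol too high, which counts as a hit.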